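`C=[C:8](/[CH:3]=[CH:2]\[NH2:4])[CH:1](C)O`

Which bonds have to be made and which broken among C1-H4, N4-H4 and C1-C8 in `C=[C:8](/[CH:3]=[CH:2]\[NH2:4])[CH:1](C)O>>C[CH2:1]O.[H]/[N:4]=[CH:2]/[CH:3]=[C:8]=C`? In this step, as in every member of its class, a carbon-hydrogen bond forms, a carbon-carbon bond breaks, a hydrogen-nitrogen bond breaks, a carbon-carbon single bond becomes a double bond, a carbon-nitrogen single bond becomes a double bond and a carbon-carbon double bond becomes a single bond; the members are steps that start from one molecule, all from a public data set and recomputed here. Of a structure only the changing bonds, and which of them have an atom in common, decide on membership; 9 non-hydrogen atoms is the largest member's size.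

What does the reactant carry at its reacting atoms? It is an open-chain diene. C8 bears a terminal methylene group by a double bond and is joined to C3 and C1. C1 bears a methyl group, a hydroxyl group and one hydrogen. C3 and C2 share another double bond, with C8 and N4 drawn cis across it. N4 is an amino group on C2, and H4 is one of its two hydrogens.

Where does each bond go? H4 leaves N4 and the new C1-H4 bond forms, while C1-C8 breaks. N4-C2 rises to a double bond, C3-C2 drops to a single bond, and C8-C3 rises to a double bond. At the saddle point the reacting atoms form a ring of six atoms.

What comes apart? Two molecules result. One is ethanol, `C[CH2:1]O`, in which C1 now bears two hydrogens, the former H4 among them. The other is `[H]/[N:4]=[CH:2]/[CH:3]=[C:8]=C`, an imine with one hydrogen on N4 and an allene with C8 at its centre.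

The geometries come from B3LYP-D3(BJ)/def2-SVP; the barriers, electronic energies in the gas phase, count from the minimum at the reactant end of the path.

From B3LYP-D3(BJ)/def2-SVP to ωB97M-V/def2-TZVP this step's barrier goes from 77.3 kcal/mol to 82.5 kcal/mol: by +5.2 kcal/mol. The 30 steps of its class computed alike show +6.8 kcal/mol in the median for that change, eight of ten between +3.5 kcal/mol and +9.2 kcal/mol: this step lies inside that span. To estimate the barrier at ωB97M-V/def2-TZVP of a next step computed alike, take its barrier at B3LYP-D3(BJ)/def2-SVP, add the median of the class and keep 3.3 kcal/mol as allowance; eight of ten or more of the counted steps lay inside. With nothing added this step's barriers at B3LYP-D3(BJ)/def2-SVP and at ωB97M-V/def2-TZVP lie 5.2 kcal/mol apart; adding the median gives 84.1 kcal/mol and leaves 1.6 kcal/mol: within the allowance. The 30 steps counted include this step.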